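The forecaster could see the drawn step, the bonds that change, the level, the medium and what was asked. It could see no number of the calculation. I start from that same place and read the structures.

Here is the step as drawn, from left to right: `C/[CH:1]=[CH:2]/[CH2:3][B:9]1OCCO1>>C[C@@H:1]([CH:2]=[CH2:3])[B:9]1OCCO1`.

As drawn, from left to right, this step is a 1,3-borotropic shift of an allylboron compound.

I read the left side. The chain has four carbons: the methyl carbon, C1, C2 and C3. Its double bond lies between C1 and C2. C1 carries the methyl group. C3 is a methylene end, and it carries B9. The ester ring has five members: one boron, two oxygens and two carbons.

Now I read the right side. B9 sits on C1, and C1 still carries the methyl group. The double bond now lies between C2 and C3, and C3 has become a terminal methylene. The ester ring looks the same on both sides. So I commit to the drawn changes. B9-C3 breaks. B9-C1 forms. C2-C1 drops to a single bond. C3-C2 rises to a double bond.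

Now I retell the forecaster's line of thought, with no number in hand. The forecaster pictured boron bonded in part to both ends of the chain at once. It reasoned that the empty orbital on boron would carry those partial bonds. The forecaster argued that the two ring oxygens would donate lone pairs into that same orbital. It reasoned that this donation would raise the cost of the shift. That cost should show in the barrier. The forecaster reasoned that the near-symmetry of the shift would keep the transition state central. It expected both boron-carbon distances to be long and nearly equal. It expected the forming bond to C1 to be marginally shorter than the breaking bond to C3. It guessed a figure for the barrier and for each of the two distances.

Now I turn to the calculation. I take the geometry and leave the energy for the end. I begin with the bond that breaks. The calculation opens with B9-C3 measuring 1.57 Å at the reactant end of the path. Then I find B9-C3 measuring 1.88 Å at the transition state. The forecast of 2.22 Å for B9-C3 is 0.34 Å longer than the calculated value.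

The new bond comes next. I see B9-C1 measuring 1.58 Å at the product end of the path. I pair it with B9-C1 measuring 1.82 Å at the transition state. For this bond to the methyl-bearing carbon, the forecast of 2.18 Å for B9-C1 is 0.36 Å longer than the calculated value. Side by side, B9-C3 at the transition state, 1.88 Å, is longer than B9-C1, 1.82 Å.

Lengths alone leave me short of an answer on how far each bond has come. I need bond orders for that. The bond orders are of Wiberg's kind, in the IAO basis and the charges are IAO charges, at B3LYP-D3(BJ)/def2-SVP. The two bonds to boron show B9-C1 with a bond order of 0.52 at the transition state and B9-C3 with a bond order of 0.48. In the chain I read C3-C2 with a bond order of 1.29 and C2-C1 with a bond order of 1.24.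

Now I place these on the way from one end of the path to the other. B9-C1 stands at 55% of its change in bond order. B9-C3 stands at 51% of its change in bond order. On average the two forming and breaking bonds stand at 53% of their change in bond order. That brings me to the position of the saddle point. The blind forecast that the transition state would be central holds: the transition state is central. At the transition state, B9-C1 and B9-C3 are about equally far along. The calculation adds a synchronicity of 0.96 at the transition state. And the path as a whole? Along the path the bonds change in one stage.

Charges come next, each atom beside its own starting value. B9 has 0.50 e on B9 at the reactant end of the path, beside 0.49 e on B9 at the transition state. C3 has -0.40 e on C3 at the reactant end of the path, beside -0.36 e on C3 at the transition state. C1 has -0.14 e on C1 at the reactant end of the path, beside -0.20 e on C1 at the transition state.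

The energy remains. I fix the convention here: energies are given in electronic energy at ωB97M-V/def2-TZVP//B3LYP-D3(BJ)/def2-SVP in the gas phase, unless something else is named, and a barrier is counted from the reactant at its lowest located minimum. For the two sides of the step I take a reaction energy of 3.1 kcal/mol in electronic energy between the separate, relaxed molecules of the two sides at ωB97M-V/def2-TZVP//B3LYP-D3(BJ)/def2-SVP in the gas phase. Then I ask how high the pass is. The step costs a 41.3 kcal/mol barrier in electronic energy above the reactant at its lowest located minimum at ωB97M-V/def2-TZVP//B3LYP-D3(BJ)/def2-SVP in the gas phase. The blind forecast of 32.0 kcal/mol for the barrier in electronic energy above the reactant at its lowest located minimum at ωB97M-V/def2-TZVP//B3LYP-D3(BJ)/def2-SVP in the gas phase lies 9.3 kcal/mol under the calculated value.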